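`COC(=O)C[C:6]1=[CH:4][C@H:7](C)[O:2][C:5](=O)[CH2:1]1`

Which bonds change when this ring gives off carbon dioxide, and what sits at each reacting atom?

Let us begin with the groups as drawn, where a methyl group sits on C7 and a methylene arm ending in a methyl ester group sits on C6: `COC(=O)C[C:6]1=[CH:4][C@H:7](C)[O:2][C:5](=O)[CH2:1]1>>COC(=O)C[C:6](/[CH:4]=[CH:7]\C)=[CH2:1].O=[C:5]=[O:2]`. The step drawn here, read from left to right, is a retro-hetero-Diels-Alder loss of carbon dioxide from a 3,6-dihydro-2-pyranone to a diene.

Now take the reactant atom by atom. Its ring has six atoms, and walking round it from the ring oxygen gives O2, C5, C1, C6, C4 and C7, with C7 bonded back to O2. C5 is a carbonyl carbon: it carries one oxygen outside the ring and is bonded to O2 inside it. C1 is a methylene group with two hydrogens, lying between C5 and C6. C6 and C4 share the carbon-carbon double bond of the ring; C6 carries the ester arm and C4 bears one hydrogen. C7 bears one hydrogen beside its methyl group, and it is the stereocentre of the molecule.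

Next, read across the arrow. Two bonds break: C1-C5 and C7-O2. These breaks separate C5, O2 and the carbonyl oxygen from the rest of the ring. In that small fragment, O2-C5 rises to a double bond, and the result is carbon dioxide, with C5 doubly bonded to both oxygens. In the remaining chain, C1-C6 rises to a double bond, C4-C7 rises to a double bond, and C6-C4 drops to a single bond. C1 is now a methylene end with its two hydrogens, C6 keeps the ester arm, and C7 carries its methyl group and one hydrogen as a stereocentre no longer. The new C4-C7 double bond is drawn cis, with C6 and the methyl group on the same side.

B3LYP-D3(BJ)/def2-SVP for energies, geometries and harmonic frequencies alike, an ideal gas at 298.15 K and 1 atm; in this class one molecule passes through the saddle point, and barriers count from the reactant at its lowest located minimum. Added here are the changes in zero-point energy and thermal enthalpy and the entropy term, which is minus the temperature times the change in entropy. 40.5 kcal/mol in electronic energy, 39.3 kcal/mol in free energy: a correction of -1.2 kcal/mol. 491 reactions of the class are counted: their median correction is -2.2 kcal/mol, and four of five run from -2.9 kcal/mol to -1.4 kcal/mol; here it lies over that range. What to try on a further reaction of the class: take off 2.2 kcal/mol, allow a margin of 0.8 kcal/mol; at least four cases in five stayed inside that. For this reaction the median correction gives 38.3 kcal/mol, the computed barrier 39.3 kcal/mol: a gap of 1.0 kcal/mol, outside the margin.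

How often such an estimate holds was counted on some computed cases of the class; for further cases it may hold less often.

B3LYP-D3(BJ)/def2-SVP puts this step's electronic barrier too low: on the same geometries ωB97M-V/def2-TZVP gives 48.1 kcal/mol.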